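Seeing `N#Cc1ccc([N+:2]#[C-:7])cc1.CS[c:5]1[n:4][n:8][c:1](SC)[n:6][n:11]1>>CS[C@@:5]12[C:7](=[N:2]c3ccc(C#N)cc3)[C@@:1](SC)([N:8]=[N:4]1)[N:6]=[N:11]2`, the forecaster thought of the isocyanide carbon C7 as a stabilized carbene. The step drawn here, read from left to right, is a [4+1] cycloaddition of an isocyanide to a 1,2,4,5-tetrazine. Partner A is `[C-:7]#[N+:2]c1ccc(C#N)cc1`, which bears N2 and C7, and partner B is `CS[c:5]1[n:4][n:8][c:1](SC)[n:6][n:11]1`, which bears C1, N4, C5, N6, N8 and N11.

In partner A the terminal carbon C7 is bound to N2 alone, and N2 bears the benzene ring with its para cyano group. As drawn, C7 carries a formal negative charge and N2 a formal positive charge. Partner B is a six-membered ring of C5, N4, N8, C1, N6 and N11, with C1 and C5 opposite each other and a methylthio group on each. Two bonds form, C7-C5 and C7-C1, so C7 is joined to both ring carbons in the product. In the drawn product N8-N4 and N11-N6 are double bonds, and C7 carries a double bond to N2. C1 and C5 each have four single bonds there: one to sulfur, one to C7 and two to nitrogen.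

The forecaster reasoned that C7 would donate its lone pair into the low-lying empty orbital of the ring and accept back-donation from it. It judged the ring strongly electrophilic, and it expected the two azo units of the product to be good sinks for the electrons leaving the ring. The para cyano group should make C7 a somewhat weaker donor, but the forecaster thought the electrophilicity of the ring the stronger influence. The forecaster judged the height of the barrier from inverse-demand additions of this kind to tetrazines. The forecaster pictured an uneven approach, with C7 bonding to C1 ahead of C5 as the ring starts to fold. At the saddle point C7-C1 should still be long and C7-C5 much longer. The forecaster reasoned that two new carbon-carbon bonds and two azo groups should release much energy, and it expected the transition state to come early.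

Geometry is the first question. The optimised saddle point has C7-C5 at 1.92 Å at the transition state, and the forecast of 2.55 Å for C7-C5 is 0.63 Å longer than the calculated value. For the bond from C7 to C1, the calculation places C7-C1 at 2.09 Å, and the forecast of 2.05 Å for C7-C1 is 0.04 Å shorter than the calculated value and counts as a hit. C7-C1 at the transition state, 2.09 Å, is longer than C7-C5, 1.92 Å. The guess that C7 would bond to C1 ahead of C5 does not hold as the atoms are labelled, though C1 and C5 are equivalent in partner B. Next on the path come C7-C5 at 1.57 Å at the product end of the path and C7-C1 at 1.56 Å.

The height of the path is the next question. What follows is electronic energy at ωB97M-V/def2-TZVP on geometries from B3LYP-D3(BJ)/def2-SVP in the gas phase, with each barrier counted from the separated molecules, wherever nothing else is named. The energy of the saddle point splits into distortion of each partner and interaction between them. The 1.2 kcal/mol of electronic energy to distort partner A, the 31.2 kcal/mol of electronic energy to distort partner B and the electronic interaction energy of -16.4 kcal/mol between them add up to the barrier of 16.0 kcal/mol in electronic energy above the separated molecules at B3LYP-D3(BJ)/def2-SVP in the gas phase. The climb to the saddle point comes out as a 20.2 kcal/mol barrier at ωB97M-V/def2-TZVP//B3LYP-D3(BJ)/def2-SVP in the gas phase, in electronic energy, above the separated molecules, and the blind forecast of 22.0 kcal/mol for the barrier in electronic energy above the separated molecules at ωB97M-V/def2-TZVP//B3LYP-D3(BJ)/def2-SVP in the gas phase lies 1.8 kcal/mol over the calculated value and counts as a hit. Across the whole step the calculation has a reaction energy of -2.8 kcal/mol at ωB97M-V/def2-TZVP//B3LYP-D3(BJ)/def2-SVP in the gas phase, in electronic energy, between the separate, relaxed molecules of the two sides.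

The frontier orbitals of the separate molecules come next. The gap from the HOMO of partner A to the LUMO of partner B at B3LYP-D3(BJ)/def2-SVP, 4.8 eV, is larger than the gap from the HOMO of partner B to the LUMO of partner A at B3LYP-D3(BJ)/def2-SVP, 3.9 eV. The electrons at the saddle point are the following matter. By bond order is meant the Wiberg bond order in the IAO basis, by charge the IAO charge, at B3LYP-D3(BJ)/def2-SVP. Between the molecules, partner A has given up 0.19 e of charge at the transition state, and partner B has taken up 0.19 e of charge at the transition state.

The forming bonds show a C7-C5 bond order of 0.45 at the transition state and a C7-C1 bond order of 0.35. The bonds from C5 to nitrogen stand at a C5-N4 bond order of 1.14 and a C5-N11 bond order of 1.15. Those from C1 to nitrogen stand at an N6-C1 bond order of 1.18 and a C1-N8 bond order of 1.17. The bonds between ring nitrogens have an N8-N4 bond order of 1.63 and an N11-N6 bond order of 1.59. The link from C7 to N2 has a C7-N2 bond order of 2.38. Measured along the way to the product, C7-C5 has covered 53% of the way to its product bond order, and C7-C1 has covered 40% of the way to its product bond order. The two forming bonds have made 46% of their change in bond order on average, with a synchronicity of 0.86 at the transition state. The blind forecast that the transition state would be early does not hold: the saddle point is central.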